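As drawn in `CC(C)/[N:6]=[CH:9]/[O:5][c:7]1ccccc1>>CC(C)[N:6]([CH:9]=[O:5])[c:7]1ccccc1`, an isopropyl group sits on N6, and N6 is joined by a double bond to C9. C9 carries one hydrogen and no carbon group, and its remaining bond goes to O5. O5 in turn is bonded to C7, a ring carbon of a phenyl group that bears no further substituent. The reactant is a neutral molecule whose one ring is that six-membered phenyl ring, with no formal charge on any atom. The reacting atoms make up a chain of C7, O5, C9 and N6, with C7 and N6 at its two ends. In the reaction, C7-O5 breaks and C7-N6 forms, and the phenyl group passes from O5 to N6 within the one molecule. In the same step O5-C9 rises to a double bond and C9-N6 drops to a single bond. The product is a formamide whose nitrogen N6 bears three carbon groups, the phenyl ring being the new one among them, and whose C9 bears O5 as a carbonyl oxygen beside its hydrogen.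

We have computed 54 reactions of this reaction's class ourselves and counted them into a card (a summary in numbers, counted over reactions of one class); as drawn, each of them is a Chapman rearrangement; they all start from an imidate with an aromatic ring on its oxygen and a carbon group on its nitrogen. All energies here are electronic, at ωB97M-V/def2-TZVP//B3LYP-D3(BJ)/def2-SVP in the gas phase, and a barrier is measured from the minimum at the reactant end of the path. From 39.5 kcal/mol to 46.8 kcal/mol run the middle eight tenths of the card's barriers; the median of all is 44.4 kcal/mol. As an estimate for a member left out, the median of the others has a mean absolute error of 2.8 kcal/mol; for 39% of the members it lies within two kcal/mol. For this reaction the estimate, the median of the other members, is 44.3 kcal/mol. 45.1 kcal/mol is the barrier from this reaction's own calculation. This barrier lies inside the span in which eight of ten of the card's barriers lie. By 0.8 kcal/mol the estimate is too low: a miss smaller than the card's mean error, 2.8 kcal/mol. At the saddle point, the card has C7-N6 between 1.80 Å and 1.93 Å in eight of ten reactions and estimates 1.89 Å; calculated: 1.90 Å; the card has C7-O5 between 1.68 Å and 1.82 Å in eight of ten reactions and estimates 1.77 Å; calculated: 1.78 Å.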